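On seeing `O=CC(O)C(=O)O` beside `O=CO/C(O)=C\O`, the forecaster thought of a shift of a formyl group from carbon to oxygen. The labelled reaction is `O=[CH:5][CH:3](O)[C:2](O)=[O:1]>>O=[CH:5][O:1]/[C:2](O)=[CH:3]\O`. In the reactant the aldehyde carbon C5 is bonded to C3, the carbon that carries a hydroxyl group and the carboxylic acid group. In the product C5 is bonded to O1, the oxygen that was drawn doubly bonded to C2 in the acid. As drawn, C5-O1 forms and C3-C5 breaks. C3-C2 rises to a double bond, and C2-O1 drops to a single bond. The product is a formate ester whose alkoxy part carries two hydroxyl groups on a carbon-carbon double bond. The atoms C3, C5, O1 and C2 make up the set that must rearrange, and no further atom or molecule takes part.

The forecaster reasoned that a migration through so small a cyclic arrangement should be costly. It reasoned that the empty antibonding orbital of the migrating carbonyl would let O1 approach C5 as a nucleophile, and that this should ease the cost compared with the shift of a plain alkyl group. The hydroxyl group on C3 was thought to support the developing double bond by donation. The forecaster argued that the absence of any helper for the transfer would keep the cost up, and that the product should be no more stable than the reactant. From these points the forecaster inferred its value for the barrier. On geometry, the forecaster pictured C5 partway between C3 and O1. The forecaster assumed that the bond given up and the bond won would be close in strength, so that both partial bonds should be stretched to the same length. The forecaster concluded that the transition state would lie midway along the path.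

The optimised saddle point is the place to begin, and there the reacting atoms form a ring of four atoms. The bond that has to open is taken up at its starting value, which the reactant minimum shows as C3-C5 measuring 1.53 Å at the reactant end of the path. The saddle point has C3-C5 measuring 2.06 Å at the transition state. For this distance, the forecast of 1.95 Å for C3-C5 is 0.11 Å shorter than the calculated value and counts as a hit. The new bond to oxygen is followed from the other side. In the optimised structures one finds C5-O1 measuring 1.67 Å, and the ester linkage that results has C5-O1 measuring 1.37 Å at the product end of the path. The blind forecast of 1.95 Å for C5-O1 at the transition state is 0.28 Å longer than the calculated value.

Lengths say where the atoms are; how much bonding they share is a separate question. A word on definitions: the charges are IAO charges and the bond orders are of Wiberg's kind, in the IAO basis, at B3LYP-D3(BJ)/def2-SVP. The two bonds to the migrating carbon show a bond order of 0.57 for C5-O1 at the transition state and a bond order of 0.42 for C3-C5. The two bonds of the framework that change only their order show a bond order of 1.20 for C3-C2 and a bond order of 1.27 for C2-O1. Set against their whole change, C5-O1 stands at 55% of its change in bond order, and C3-C5 stands at 57% of its change in bond order. The analysis also yields a synchronicity of 0.98 at the transition state, and along the path the bonds change in one stage. The charge on the migrating carbon goes from 0.25 e on C5 at the reactant end of the path to 0.30 e on C5 at the transition state. The oxygen that receives it carries -0.46 e on O1 at the reactant end of the path and -0.41 e on O1 at the transition state. As to the place of the saddle point on the path, the blind forecast that the transition state would be central holds: this is a central transition state.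

What remains is the energy. The convention is this: unless something else is named, an energy here is an electronic energy at ωB97M-V/def2-TZVP on geometries from B3LYP-D3(BJ)/def2-SVP in the gas phase, and a barrier is counted from the minimum at the reactant end of the path. The two minima joined by the path differ by a reaction energy of 24.3 kcal/mol in electronic energy between the minima at the two ends of the path at ωB97M-V/def2-TZVP//B3LYP-D3(BJ)/def2-SVP in the gas phase. For the height of the saddle point three methods were applied to one set of geometries: with the saddle point and the minima on both sides kept as optimised at B3LYP-D3(BJ)/def2-SVP, the barrier in electronic energy above the minimum at the reactant end of the path in the gas phase comes to 53.6 kcal/mol at B3LYP-D3(BJ)/def2-SVP, 56.2 kcal/mol at M06-2X/def2-TZVP and 56.3 kcal/mol at ωB97M-V/def2-TZVP. Concerning that height, the blind forecast of 49.0 kcal/mol for the barrier in electronic energy above the minimum at the reactant end of the path at ωB97M-V/def2-TZVP//B3LYP-D3(BJ)/def2-SVP in the gas phase lies 7.3 kcal/mol under the calculated value.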